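`C/[N+:2]([O-:6])=[CH:8]/C1CC1.C[C:9]#[C:3]c1ccoc1>>C[N:2]1[O:6][C:9](C)=[C:3](c2ccoc2)[C@@H:8]1C1CC1`

`CC(=O)/[CH:8]=[N+:2](/C)[O-:6].C[C:9]#[C:3]c1ccoc1>>CC(=O)[C@H:8]1[N:2](C)[O:6][C:9](C)=[C:3]1c1ccoc1`

The two reactions shown share their class: either one, taken from left to right as drawn, is a 1,3-dipolar cycloaddition of a nitrone to an alkyne.

Both the cyclopropyl member and the acetyl member start from the same alkyne, with a triple bond between C9 and C3, a methyl group on C9 and a furan ring on C3. The other partner is also built the same way at its reacting end in both members: N2 carries a methyl group, is bonded to O6, and has a double bond to C8, and C8 has one hydrogen. On the left-hand side of each reaction stand these two separate molecules. On the right-hand side stands one molecule with a five-membered ring, which runs N2, O6, C9, C3, C8 and back to N2.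

The drawing changes in the same way for both members. The right-hand side has two new bonds, C8-C3 and O6-C9. C8-N2 drops to a single bond. C3-C9, triple on the left, is a double bond on the right. The positive charge on N2 and the negative charge on O6 are gone.

One group differs, and it stands on C8. In the cyclopropyl member, a three-membered carbon ring is joined to C8 through one of its carbons. In the acetyl member, C8 carries the carbonyl carbon of the acetyl group. On the left-hand side, the group sits on an atom of the C8-N2 double bond. On the right-hand side, it sits on the ring atom C8, which is bonded to N2 and C3.

A difference of 1.0 kcal/mol or less is too close to call; above that, the lower reaction energy is the more negative or less positive one; reactants and products keep the structures optimised at B3LYP-D3(BJ)/def2-SVP, at whichever level their energy is computed; for both members the reaction energy is taken between the separate, relaxed molecules of the two sides, right-hand side less left-hand side; what is compared throughout is the electronic reaction energy in the gas phase.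

Taken at M06-2X/def2-TZVP, the reaction energy is -46.0 kcal/mol in the cyclopropyl member's case and -47.7 kcal/mol in the acetyl member's; the acetyl member's reaction energy is the lower of the two, by 1.7 kcal/mol.

At ωB97M-V/def2-TZVP, -50.2 kcal/mol is computed as the reaction energy of the cyclopropyl member, -51.3 kcal/mol as that of the acetyl member; the acetyl member's reaction energy is the lower of the two, by 1.1 kcal/mol.

On paper, the acetyl member's reaction forwards and the cyclopropyl member's backwards add up to an exchange, whose energy is the acetyl member's reaction energy less the cyclopropyl member's.

The step from M06-2X/def2-TZVP to ωB97M-V/def2-TZVP changes the reaction energy of the cyclopropyl member by -4.2 kcal/mol and that of the acetyl member by -3.6 kcal/mol; the difference was -1.7 kcal/mol and becomes -1.1 kcal/mol: a change of 0.6 kcal/mol.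

From 451 reactions of this class 474 pairs were formed and counted: 0.3 kcal/mol is the median size of a difference's change, 2.8 kcal/mol that of a reaction energy's shift; in eight pairs out of ten the change is 0.6 kcal/mol or less; ranking is possible at M06-2X/def2-TZVP for 319 pairs: at ωB97M-V/def2-TZVP the ranking comes out the same in 298, opposite in none, too close to call in 21; this pair is one of the pairs counted for the class.

If a pair is a new one of this class, the difference at ωB97M-V/def2-TZVP can be put equal to the one at M06-2X/def2-TZVP, a rule that is off by 0.6 kcal/mol or less eight times out of ten; the ranking is kept in 298 of 319 ranked pairs; a difference changes by 0.3 kcal/mol in the median, a reaction energy on its own shifts by 2.8 kcal/mol: at least twice as much; the counts compare one setting with the other and give no verdict on either level.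

The rule, applied to this pair, misses by 0.6 kcal/mol, within the 0.6 kcal/mol allowed; at M06-2X/def2-TZVP as at ωB97M-V/def2-TZVP, the lower reaction energy belongs to the acetyl member.

How often such an estimate holds was counted on some computed cases of the class; for further cases it may hold less often.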